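`CC(=O)OC[C:9]1=[C:1](C)[CH2:3][S:4](=O)(=O)[CH2:6]1`

Start from the drawing. The ring has five members: four carbons and one sulfur. S4 carries two oxygens, so it is a sulfone sulfur, and its two ring neighbours are the methylene carbons C3 and C6. C3 is bonded to C1, and C1 carries a methyl group. C6 is bonded to C9, and C9 carries a methylene arm whose oxygen belongs to an acetate ester. C1 and C9 share the one double bond of the ring. The two alkene carbons therefore bear different groups, methyl on one and the ester arm on the other, and the ring has two distinct halves.

Written out with labels, the step is `CC(=O)OC[C:9]1=[C:1](C)[CH2:3][S:4](=O)(=O)[CH2:6]1>>CC(=O)OC[C:9]([C:1](C)=[CH2:3])=[CH2:6].O=[S:4]=O`.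

Reading across the arrow, the ring is gone. On the right stand an open-chain diene and sulfur dioxide, and S4 leaves with both of its oxygens. Two bonds break, C3-S4 and C6-S4, in the same step. No new sigma bond appears anywhere. The carbon skeleton rearranges its double bonds instead: C3-C1 rises to a double bond, C9-C6 rises to a double bond, and C1-C9 drops to a single bond. C3 and C6 are now the methylene ends of the diene, and C1 and C9 are its inner carbons. The question now is how high the barrier of this step is.

Energies are electronic, at B3LYP-D3(BJ)/def2-SVP; the barrier is counted from the minimum at the reactant end of the path; each number in a solvent rests on single points at the gas-phase geometries and is set against the gas phase; 0.5 kcal/mol or less counts as about the same.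

The calculation gives this step a barrier of 17.0 kcal/mol in the gas phase.

The ring closed through S4 is the reactant end of that path.

In the conductor-like model acetonitrile raises the barrier by 3.3 kcal/mol and toluene raises it by 1.9 kcal/mol.

The sulfur dioxide on the product side holds S4 and its two oxygens.

In SMD acetonitrile raises the barrier by 3.3 kcal/mol and toluene raises it by 1.9 kcal/mol.

The methyl group on C1 and the ester arm on C9 stay attached throughout the step.

The conductor-like model and SMD lie within 0.5 kcal/mol of each other in the barrier, for each solvent.

By charge is meant the IAO charge.

The labelled atoms are C1, C3, S4, C6 and C9, the ring atoms as drawn: at them C3-S4 and C6-S4 break, C3-C1 and C9-C6 rise to double bonds, and C1-C9 drops to a single bond.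

At the transition state the labelled atoms bear 0.63 e less charge, signs aside, than at the reactant end of the path.

Of every 100 steps computed alike whose labelled atoms bear over 0.10 e less charge, signs aside, at the transition state, acetonitrile in the conductor-like model lowers the barrier in 31, leaves it about the same in 35 and raises it in 34: this step is one of the 34 with the higher barrier; in SMD acetonitrile raises this step's barrier. This step's gas-phase barrier is better taken from ωB97M-V/def2-TZVP, which on the same geometries gives 32.1 kcal/mol.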